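Which groups sit on the atoms of the ring in `CC[C@@:8]1(c2cccc([N+](=O)[O-])c2)[CH2:2][C:7](=O)[O:6]1>>CC[C:8](c1cccc([N+](=O)[O-])c1)=[O:6].O=[C:7]=[CH2:2]`? The ring has four atoms, C8, C2, C7 and O6. C8 carries an ethyl group and a phenyl ring, and that phenyl ring bears a nitro group meta to the carbon joined to C8. With C2 and O6 as its ring neighbours, C8 has four different substituents and is a stereocentre, drawn with a defined configuration. C2 is a methylene group between C8 and C7. C7 is a carbonyl carbon: its oxygen lies outside the ring, and O6 is the ring oxygen, bonded to C7 and C8.

As drawn, from left to right, this step is a [2+2] cycloreversion of a beta-lactone to a ketene and a carbonyl compound.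

Which bonds of the ring break? Two do, C2-C8 and O6-C7. These two bonds stand opposite each other in the ring and share no atom, so the ring opens into two fragments, one holding C2 and C7, the other holding C8 and O6. No bond forms between atoms that were apart in the reactant.

What becomes of the two ring bonds that remain? C2-C7 rises to a double bond, and C8-O6 rises to a double bond as well.

What is new in the products? One molecule has become two. In the ketene, C7 now has double bonds on both sides, to C2 and to its own oxygen, which it keeps from the reactant, and C2 is a methylene end. In the ketone, O6 is the carbonyl oxygen, and C8 has three neighbours, O6, the ethyl group and the nitrophenyl ring, so its stereocentre is gone.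

Both barriers count from the reactant at its lowest located minimum, at B3LYP-D3(BJ)/def2-SVP, with geometries and harmonic frequencies of that level, as an ideal gas at 298.15 K and 1 atm; in this class one molecule passes through the saddle point. Added here are the changes in zero-point energy and thermal enthalpy and the entropy term, which is minus the temperature times the change in entropy. 48.5 kcal/mol in electronic energy, 45.4 kcal/mol in free energy: a correction of -3.1 kcal/mol. By itself the entropy term is -0.8 kcal/mol: on one molecule's way to the saddle point, translation and nearly all rotation stay as they were. 166 reactions of the class are counted: their median correction is -3.4 kcal/mol, and four of five run from -4.2 kcal/mol to -2.7 kcal/mol; here it lies inside that range. A margin of 0.8 kcal/mol around the electronic barrier less 3.4 kcal/mol took in at least four in five of these reactions: keep it for a further reaction. For this reaction the median correction gives 45.1 kcal/mol, the computed barrier 45.4 kcal/mol: a gap of 0.3 kcal/mol, inside the margin.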